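`c1cc2c([c:1]([C:6]3([CH2:8][CH2:3][CH2:7][CH2:5][CH2:4]3)[c:2]3c[nH]c4c3cccc4)c[nH]2)cc1`

Start with the neighbours: two indole groups hang on C6, one bonded through C1 and the other through C2, each through a carbon of its nitrogen-bearing ring. Here is the whole molecule, a cyclohexane with both indole groups on one carbon: `c1cc2c([c:1]([C:6]3([CH2:8][CH2:3][CH2:7][CH2:5][CH2:4]3)[c:2]3c[nH]c4c3cccc4)c[nH]2)cc1`. The moving part is the ring C6-C8-C3-C7-C5-C4, with C4 bonded back to C6. C6 carries no hydrogen, the other ring atoms are methylene groups, and each indole keeps its hydrogen on nitrogen. What happens here is a cyclohexane ring passing out of its chair. No bond forms or breaks along the way, and start and end are drawn alike. The chair is the one in which C1 on C6 is equatorial and C2 on C6 is axial. A chair with an axial group need not be the lower of the ring's two chairs. From the chair the ring moves to a twist-boat. The origin of both energies and geometries is OrbMol v2, a neural network potential. Before any of that ran, a forecast was made from the drawing and the motion alone.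

The forecaster took the bare cyclohexane ring as the scale and asked how the two indole groups on C6 changed it. In the starting chair the forecaster saw C2 pressing against the axial hydrogens on C3 and C5, with C1 flanking the ring and the two indoles geared against each other in a stacking-like contact. Twisting the ring carried C2 away from those hydrogens, so the forecaster judged that the twist-boat came down a little relative to the chair, though a flagpole-like hydrogen near C1 or C2 perhaps limited that gain. The crest looked less clearly helped. If the flattening ran around C8, C3, C7 and C5, C6 stayed puckered and the quaternary centre avoided opening its ring angle, yet torsions around C6 still suffered some eclipsing and the indoles had to adjust their gearing. That eclipsing and the lost axial contact partly cancelled, which put the barrier slightly below the bare ring value. The final call was a modest lowering of both numbers.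

Now the calculation. The potential was built to copy ωB97M-V/def2-TZVPD. In the chair the ring's puckering amplitude is 0.56 Å, at the top of the barrier 0.58 Å, in the twist-boat 0.76 Å. Gas-phase electronic energy is meant, counted from the first minimum. The ring climbs over a barrier of 9.5 kcal/mol. The path began from one initial conformer. On the barrier the forecaster offered 9.8 kcal/mol, which is 0.3 kcal/mol too high. The end lies 5.6 kcal/mol above the start. The same crest gives a barrier of 3.9 kcal/mol for the way back. The guess of 4.6 kcal/mol for the end minus the start lay 1.0 kcal/mol too low. This is the first leg of a ring inversion; the way on to the other chair was not computed.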